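`O=[N+]([O-])c1c[cH:1][c:7]([C:4]([N:2]2[CH2:3]C/C(=N\OCc3ccccc3)[CH2:6]2)=[O:5])o1`

You asked what turns in this molecule, and the answer starts with the neighbours of C4-N2. C4 carries the carbonyl oxygen O5 and, through C7, a furan ring. N2 carries C3 and C6, both methylene carbons of a five-membered ring, and it bears no hydrogen. Here is the drawing: `O=[N+]([O-])c1c[cH:1][c:7]([C:4]([N:2]2[CH2:3]C/C(=N\OCc3ccccc3)[CH2:6]2)=[O:5])o1`.

The furan ring has its oxygen bonded to C7, and a nitro group sits on the carbon at the far side of that oxygen. The five-membered ring holds an oxime benzyl ether on the carbon bonded to C6, while C3 reaches that carbon through a further methylene. The flanks of N2 are therefore distinct, and we can keep track of each one.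

What happens here is a turn around the carbon-nitrogen bond of a tertiary amide. The whole ring on N2 swings about that bond, carrying the oxime arm with it, while the furan and O5 stay with C4. The neural network potential OrbMol v2 yielded both energies and geometries.

The drawing leaves several questions open. Which flank of N2 faces O5 at each end? Where do the flanks go on the way round? When the ring is halfway, does N2 hold its shape or fold? Does C4-N2 stretch, and does C4-O5 respond? Does the furan swing out of line with the carbonyl? What does the passage cost, and do the ends differ?

Begin with the ends. C6 and C3 trade places: C6 is on the side of O5 in the first minimum, C3 in the second minimum. Now trace each flank in turn. The torsion O5-C4-N2-C3 runs from about 180° through 58° at the transition state to about 5°. At the transition state the torsion angle O5-C4-N2-C6 comes to -58°; it is about -5° in the first minimum and about 180° in the second minimum. At the saddle point both groups on N2 lean toward O5, one on each face of the carbonyl plane.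

Turn next to N2 itself. In the first minimum the sum of the three bond angles at N2 is 360°, at the transition state about 325°, in the second minimum 360°. C4-N2 passes from 1.35 Å in the first minimum to 1.43 Å at the transition state and to 1.35 Å in the second minimum. C4-O5 passes from 1.22 Å in the first minimum to 1.21 Å at the saddle point and to 1.22 Å in the second minimum. The twist about C4-C7 (zero when flat) is about 5° in the first minimum, about 0° at the saddle and about 10° in the second minimum. The potential stands in for ωB97M-V in def2-TZVPD.

That leaves the energies, read along the same path. The zero is the first minimum, in gas-phase electronic energy. The path from one minimum to the other crosses a saddle point 16.6 kcal/mol above the start. The path was followed from one initial conformer. The end lies at 0.2 kcal/mol against the start, which counts as level. Only one of the two paths over the top was calculated.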